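`C[CH2:3][C:5](=O)[CH:7](C)[CH:4]=O`

Three bonds carry this reaction: C3-C4 forms, while C7-C4 breaks and C3-C5 breaks. The starting material is `C[CH2:3][C:5](=O)[CH:7](C)[CH:4]=O`, a chain in which the ketone carbon C5 sits between the methylene C3 of an ethyl group and the methine C7. C7 also bears a methyl group and the aldehyde carbon C4. The products are `C[CH:7]=[C:5]=O` and `C[CH2:3][CH:4]=O`. In the drawn structures, C7-C5 rises to a double bond, and that pair of carbons leaves as the ketene. The ethyl group lets go of the ketone carbon and ends up on the aldehyde carbon, which in turn is released from C7.

The four reacting atoms C3, C5, C7 and C4 form a ring of four atoms at the transition state. That leaves several things open. How high is the barrier for swapping two carbon-carbon bonds for one new one across such a ring? Where on the path does the top lie? And do the three bonds change as a group, or one by one?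

Some bookkeeping comes ahead of the numbers. For everything on bonding, charges are IAO charges and bond orders are Wiberg bond orders in the IAO basis. For the energies, what follows is electronic energy at B3LYP-D3(BJ)/def2-SVP in the gas phase wherever nothing else is named, with each barrier counted from the minimum at the reactant end of the path.

Now walk along the path from the reactant end. The thing to watch at the opening point is the ethyl carbon C3, which has one partner to leave and another to find, and the computed path has a snapshot there: at 26% of the stretch of the path in which the bonds change the electronic energy at B3LYP-D3(BJ)/def2-SVP in the gas phase is 65.1 kcal/mol above the minimum at the reactant end of the path, with C3-C4 at 2.19 Å (bond order 0.15), C7-C4 at 1.58 Å (0.87), C3-C5 at 2.04 Å (0.62).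

Next comes the question of where the top of the hill lies. According to the calculation, the transition state comes at 48% of the stretch of the path in which the bonds change. Weighing the bonds themselves, judged by how far the bond changes have come, the transition state is central.

What does that top cost? The saddle point stands for an 83.2 kcal/mol barrier in electronic energy above the minimum at the reactant end of the path at B3LYP-D3(BJ)/def2-SVP in the gas phase. A single-point check on the same geometry returns an 83.7 kcal/mol barrier in electronic energy above the minimum at the reactant end of the path at ωB97M-V/def2-TZVP//B3LYP-D3(BJ)/def2-SVP in the gas phase.

Then the sequence of events. The bond that ties the aldehyde carbon to C7 is the one to compare with the other two. Set against the new bond, along the path C7-C4 lags behind C3-C4. Set against the other breaking bond, along the path C7-C4 lags behind C3-C5. Is there any pause on the way, a place where the molecule rests between these events? The computed profile says that the path has a single stage.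

What remains is the far end, where the two fragments are taking their final form. The atoms to look at there are C4, now held by the ethyl carbon, and the two carbons of the ketene it has left: at 100% of the stretch of the path in which the bonds change the electronic energy at B3LYP-D3(BJ)/def2-SVP in the gas phase is 38.6 kcal/mol above the minimum at the reactant end of the path, with C3-C4 at 1.54 Å (bond order 0.98), C7-C4 at 2.31 Å (0.12), C3-C5 at 2.76 Å (0.00).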